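`CNC(C)[CH:1](C)[OH:4]`

Three bonds carry this case. C1-H1 breaks, O4-H4 breaks, and H4-H1 forms. The reactant is the amino alcohol `CNC(C)[CH:1](C)[OH:4]`, and the products are the amino ketone `CNC(C)[C:1](C)=[O:4]` and dihydrogen, `[H][H]`. The whole change, with labels, is `CNC(C)[CH:1](C)[OH:4]>>CNC(C)[C:1](C)=[O:4].[H][H]`.

The drawn structures already fix a good deal. C1 is the carbinol carbon: it bears a methyl group, the hydrogen H1, the hydroxyl oxygen O4, and the neighbouring carbon that holds the methylamino group. H4 is the hydroxyl hydrogen on O4. The two hydrogens that leave sit on adjacent atoms, so the reacting atoms C1, H1, H4 and O4 close a ring of four atoms at the transition state. In the product the carbon-oxygen link is drawn as a double bond; C1-O4 rises to a double bond. The methylamino group and both methyl groups are drawn alike on the two sides of the equation and take no part in the list of changing bonds.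

What the structures leave open can be put as questions. How high does the path stand near the start of the stretch in which the bonds change, and where are the three bonds there? Where on that stretch does the transition state lie? Do the bonds change in a single sweep or in separate episodes? How high is the barrier, and what does a second level of theory make of it?

Two conventions come before any number. For the bonding, bond orders are Wiberg bond orders in the IAO basis. For the energetics, energies are given in electronic energy at B3LYP-D3(BJ)/def2-SVP in the gas phase, unless something else is named, and a barrier is counted from the minimum at the reactant end of the path.

The place to look near the reactant end is the four-membered ring itself, in particular the distance between the two hydrogens and the state of their bonds to C1 and O4. The calculation gives the following: 5% into the stretch of the path in which the bonds change, the electronic energy at B3LYP-D3(BJ)/def2-SVP in the gas phase stands at 37.6 kcal/mol above the minimum at the reactant end of the path; H4-H1 is 1.45 Å long (bond order 0.01), C1-H1 is 1.25 Å long (0.87), O4-H4 is 1.00 Å long (0.76).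

The next matter is the location of the saddle point. According to the calculation, the transition state lies at 47% of the stretch of the path in which the bonds change, and judged by how far the bond changes have come, the transition state is central. On the manner of the change, along the path the bonds change in one stage. How do the breaking bonds stand against the forming one at the saddle point? The calculation finds that C1-H1 is further along than H4-H1 at the transition state. Likewise, at the transition state, O4-H4 is further along than H4-H1.

Beyond the saddle point the thing to inspect is the hydrogen pair, and what remains of its ties to carbon and oxygen. In the calculation, 74% into the stretch of the path in which the bonds change, the electronic energy at B3LYP-D3(BJ)/def2-SVP in the gas phase stands at 66.7 kcal/mol above the minimum at the reactant end of the path; H4-H1 is 0.80 Å long (bond order 0.67), C1-H1 is 1.70 Å long (0.08), O4-H4 is 1.65 Å long (0.02).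

There remains the height of the path. The calculation gives a barrier of 83.8 kcal/mol in electronic energy above the minimum at the reactant end of the path at B3LYP-D3(BJ)/def2-SVP in the gas phase. A single-point treatment on the same geometries gives a barrier of 86.1 kcal/mol in electronic energy above the minimum at the reactant end of the path at ωB97M-V/def2-TZVP//B3LYP-D3(BJ)/def2-SVP in the gas phase.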